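Read the atom labels in `[BH3-:7][NH3+:8].C/[N:9]=[CH:6]/c1ccoc1>>[BH2:7][NH2:8].C[NH:9][CH2:6]c1ccoc1`: which bonds have to be made and broken? H8-N9 and H7-C6 have to be made, and H8-N8 and B7-H7 have to be broken. As drawn, from left to right, this step is a transfer of two hydrogens from an amine borane to an imine.

What do you have on the left? One molecule is the amine borane `[BH3-:7][NH3+:8]`, and the drawing gives its boron B7 a formal negative charge and its nitrogen N8 a formal positive one. Beside it stands the imine `C/[N:9]=[CH:6]/c1ccoc1`, with a double bond between C6 and N9. What sits at those two atoms? N9 bears a methyl group, and C6 bears a furan ring.

Where does each hydrogen end up? You take H7 from boron B7 and place it on carbon C6. You take H8 from nitrogen N8 and place it on nitrogen N9. C6-N9 drops to a single bond.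

And what do you have on the right? The imine has become the secondary amine `C[NH:9][CH2:6]c1ccoc1`. Its C6 is now a methylene carbon, with the former H7 as the second hydrogen there, and its N9 now carries the former H8. The amine borane has become the aminoborane `[BH2:7][NH2:8]`. Look at B7 and N8 in that molecule: you draw both atoms neutral, and the formal charges of the left side are gone.

Throughout this class two molecules become two others; the geometries, the harmonic frequencies and the energies all come from one level, B3LYP-D3(BJ)/def2-SVP in the gas phase; both reaction energies are taken between the separate, relaxed molecules of the two sides, the reactant side's energy being taken off the product side's. The electronic reaction energy of this step, -23.3 kcal/mol, becomes -21.7 kcal/mol with zero-point energy: the correction amounts to +1.6 kcal/mol. The correction is a change in zero-point energy, the energy that every vibration keeps even at absolute zero: the product side's less the reactant side's. Over 2,071 computed steps of every class in which two molecules become two others (up to 23 non-hydrogen atoms), around a median of +1.2 kcal/mol, four in five of the corrections lie from -0.2 kcal/mol to +1.8 kcal/mol; for a similar step of a class not counted here: add 1.2 kcal/mol to its electronic reaction energy; margin 1.4 kcal/mol. A step run backwards has the opposite correction, though, so that estimate holds only for steps like those counted. For the 127 steps counted in this class alone the correction has a median of +1.7 kcal/mol and spans +1.3 kcal/mol to +2.1 kcal/mol in four cases of five; the step told here stands inside that range. With the class known, add 1.7 kcal/mol to a further step's electronic reaction energy to get the one with zero-point energy, with a margin of 0.4 kcal/mol (how far that range reaches from its median); the margins told here describe the correction's spread, not the reaction energy's accuracy. For this step the coarser estimate is -22.1 kcal/mol, the computed value -21.7 kcal/mol: 0.4 kcal/mol away, inside the coarser rule's margin of 1.4 kcal/mol. With the class's median instead, -23.3 kcal/mol plus 1.7 kcal/mol makes -21.6 kcal/mol, 0.1 kcal/mol away from the computed -21.7 kcal/mol, inside the class's margin of 0.4 kcal/mol; here the class's rule comes nearer.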